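How high is the barrier of this step, and what exactly does that number count?

Begin with the groups on and next to the reacting atoms in `O=c1o[cH:4][c:7](-c2ccccc2)[cH:6][cH:3]1.Cl[C:9]#[CH:1]>>O=C1O[C@H:4]2[C:7](c3ccccc3)=[CH:6][C@@H:3]1[CH:1]=[C:9]2Cl`. In the ring, C4 carries a hydrogen and is bonded to the ring oxygen. C3 also carries a hydrogen and is bonded to the carbonyl carbon. The phenyl group stands on C7, which lies between C4 and C6. In the alkyne, C9 bears the chlorine and C1 bears a hydrogen. Two bonds form, C3-C1 and C4-C9, and C6-C7 rises to a double bond, while C1-C9 drops from a triple to a double bond and C3-C6 and C4-C7 become single bonds.

As drawn, from left to right, this step is a Diels-Alder reaction of a 2-pyrone with an alkyne.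

From the structures alone, the forecaster reasoned that the ring would have to give up its delocalization on the way up, and that this would raise the barrier. The phenyl group should help only a little. The forecaster judged the alkyne to be only mildly activated by its chlorine. It expected the bending of the linear alkyne to add to the cost. For the overall energy change, two strong sigma bonds replacing two pi bonds should pay well. The forecaster assumed that the ring delocalization would stay lost. It expected the bridged product to carry a cost of its own, and that the step should still run clearly downhill.

Let us fix the convention next. The level is ωB97M-V/def2-TZVP//B3LYP-D3(BJ)/def2-SVP in the gas phase and the energies are given in electronic energy, unless something else is named; a barrier is counted from the separated molecules.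

The calculation arrives at a barrier of 21.9 kcal/mol in electronic energy above the separated molecules at ωB97M-V/def2-TZVP//B3LYP-D3(BJ)/def2-SVP in the gas phase. The blind forecast of 26.0 kcal/mol for the barrier in electronic energy above the separated molecules at ωB97M-V/def2-TZVP//B3LYP-D3(BJ)/def2-SVP in the gas phase lies 4.1 kcal/mol over the calculated value.

Where else can the count start? The two molecules also form a complex at the reactant end of the path, and from that minimum the climb comes out as a barrier of 26.9 kcal/mol in electronic energy above the complex of the two partners at ωB97M-V/def2-TZVP//B3LYP-D3(BJ)/def2-SVP in the gas phase. The gap between these two zeros can also be read at the level of the geometry. Counted from the complex of the two partners the barrier in electronic energy at B3LYP-D3(BJ)/def2-SVP in the gas phase is 6.7 kcal/mol higher than counted from the separated molecules. The depth of the complex is no sharp number here: in a double-zeta basis close partners borrow each other's basis functions, and that lowers both the complex and the transition state by a few kcal/mol against the separated molecules.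

Now hold the geometries still and change the method. With the saddle point and the minima on both sides kept as optimised at B3LYP-D3(BJ)/def2-SVP, the barrier in electronic energy above the separated molecules in the gas phase comes to 17.7 kcal/mol at B3LYP-D3(BJ)/def2-SVP, 20.3 kcal/mol at M06-2X/6-311+G(d,p), 17.8 kcal/mol at PBE0-D3(BJ)/def2-TZVP, 24.9 kcal/mol at ωB97X-D/def2-TZVP and 21.9 kcal/mol at ωB97M-V/def2-TZVP. Each method can then be set beside the one that made the geometries. To begin with, set against B3LYP-D3(BJ)/def2-SVP, M06-2X/6-311+G(d,p)//B3LYP-D3(BJ)/def2-SVP raises the barrier, counted from the separated molecules, by 2.6 kcal/mol, both in electronic energy in the gas phase. Next, set against B3LYP-D3(BJ)/def2-SVP, PBE0-D3(BJ)/def2-TZVP//B3LYP-D3(BJ)/def2-SVP moves the barrier, counted from the separated molecules, by 0.1 kcal/mol, which counts as about the same, both in electronic energy in the gas phase. Finally, set against B3LYP-D3(BJ)/def2-SVP, ωB97X-D/def2-TZVP//B3LYP-D3(BJ)/def2-SVP raises the barrier, counted from the separated molecules, by 7.2 kcal/mol, both in electronic energy in the gas phase.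

That leaves the place where the step leads. The step ends in a reaction energy in electronic energy between the separate, relaxed molecules of the two sides at ωB97M-V/def2-TZVP//B3LYP-D3(BJ)/def2-SVP in the gas phase that comes to -47.3 kcal/mol. The blind forecast of -22.0 kcal/mol for the reaction energy in electronic energy between the separate, relaxed molecules of the two sides at ωB97M-V/def2-TZVP//B3LYP-D3(BJ)/def2-SVP in the gas phase lies 25.3 kcal/mol over the calculated value. The path itself has a reaction energy in electronic energy between the minima at the two ends of the path at ωB97M-V/def2-TZVP//B3LYP-D3(BJ)/def2-SVP in the gas phase that comes to -42.3 kcal/mol. The same two minima show a reaction energy in electronic energy between the minima at the two ends of the path at B3LYP-D3(BJ)/def2-SVP in the gas phase that comes to -38.5 kcal/mol.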